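`C[N-:2][N+:6]#[C:8]C(F)(F)F.CC(C)OC[C:9]#[CH:1]`

On the left of the drawing, a trifluoromethyl group sits on C8 and a methyl group on N2 of `C[N-:2][N+:6]#[C:8]C(F)(F)F`, while in `CC(C)OC[C:9]#[CH:1]` C9 carries a methylene group that leads through an ether oxygen to an isopropyl group, and C1, at the end of the alkyne, carries a hydrogen. The right side of the drawing is `CC(C)OC[c:9]1[c:8](C(F)(F)F)[n:6][n:2](C)[cH:1]1`.

The step drawn here, read from left to right, is a 1,3-dipolar cycloaddition of a nitrile imine to an alkyne.

The nitrile imine is built on a chain of three atoms, C8, N6 and N2. C8 is triple-bonded to N6, which bears a formal plus charge, and N2, singly bonded to N6, bears a formal minus charge. The alkyne is a neutral ether with the C9-C1 triple bond at one end of the molecule. Two bonds form, C8-C9 and N2-C1, and they join the two ends of the chain to the two alkyne carbons. The ring that closes has five atoms: C9, C8, N6, N2 and C1. The product is a neutral pyrazole with no formal charges in its drawing. Each of C8-N6 and C9-C1 is a triple bond on the left and a ring bond on the right. In the product, the trifluoromethyl group on C8 stands on the ring next to C9 with its ether side chain, and the methyl group on N2 stands next to C1 with its hydrogen. N6 carries no group and lies in the ring between C8 and N2.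

All energies are electronic energies in the gas phase; by reaction energy is meant the difference between the separate, relaxed molecules of the two sides; only the level of the energy changes: the geometries are those of B3LYP-D3(BJ)/def2-SVP. This step's reaction energy is -111.3 kcal/mol at B3LYP/def2-SVP and -119.0 kcal/mol at B3LYP-D3(BJ)/def2-SVP: a shift of -7.7 kcal/mol. In this class, with 384 steps counted, shifts run from -9.7 kcal/mol to -5.3 kcal/mol in eight cases of ten, with a median of -7.7 kcal/mol; this step, one of those counted, lies inside that span. With a further step of this class in hand, the class's rule gives its reaction energy at B3LYP-D3(BJ)/def2-SVP as the one at B3LYP/def2-SVP less 7.7 kcal/mol; the margin is 2.4 kcal/mol (how far the span above reaches from its median); what the margin covers is the shift's spread among the counted steps, not the error of either level. Worked on this step, -111.3 kcal/mol less 7.7 kcal/mol makes -119.0 kcal/mol: the value at B3LYP-D3(BJ)/def2-SVP, to the tenth.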